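`C[C:9]#[CH:1].Fc1c(F)c(F)c([S:3][OH:8])c(F)c1F>>C/[CH:9]=[CH:1]/[S@:3](c1c(F)c(F)c(F)c(F)c1F)=[O:8]`

`C[C:9]#[CH:1].C1CC1[S:3][OH:8]>>C/[CH:9]=[CH:1]/[S@:3](C1CC1)=[O:8]`

Taken from left to right as drawn, each of the two reactions is a syn addition of a sulfenic acid to an alkyne over five centres, giving the vinyl sulfoxide.

Both reactions share one alkyne, propyne, in which C1 is the terminal carbon and C9 the carbon bearing the methyl group, and both share the reacting unit of the sulfenic acid, in which S3 carries O8 and O8 carries H8. On the left-hand side of the pentafluorophenyl member stand propyne and the pentafluorophenyl sulfenic acid; on the left-hand side of the cyclopropyl member stand propyne and the cyclopropyl sulfenic acid. On the right-hand side of each stands one molecule, the vinyl sulfoxide of that member. The right-hand side has two bonds that the left-hand side lacks, C9-H8 and C1-S3, and one bond is gone, O8-H8. The C9-C1 bond, triple on the left-hand side, is double on the right-hand side, and the sulfur-oxygen bond, single on the left-hand side, is double on the right-hand side. The one group changed from one member to the other is the group on S3: a six-membered carbon ring with five fluorine atoms in the pentafluorophenyl member, a three-membered carbon ring in the cyclopropyl member. On both sides of each reaction this group is bonded through one ring carbon directly to S3, an atom whose bonds change.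

One definition serves both members: right-hand side less left-hand side, taken between the separate, relaxed molecules of the two sides; reaction energies are ranked with their signs, the more negative being the lower, and not ranked at 1.0 kcal/mol or less apart; in the solvent model no structure is relaxed again: reactants and products stand as optimised in the gas phase; the reaction energies compared are electronic ones, from the single level B3LYP-D3(BJ)/def2-SVP.

Taken in the gas phase, the reaction energy is -20.4 kcal/mol in the pentafluorophenyl member's case and -26.3 kcal/mol in the cyclopropyl member's: the cyclopropyl member is lower in reaction energy by 5.9 kcal/mol.

The pentafluorophenyl member has a reaction energy of -19.9 kcal/mol in a conductor-like polarizable continuum model of toluene, the cyclopropyl member one of -25.4 kcal/mol; the difference comes to 5.5 kcal/mol, and the lower value belongs to the cyclopropyl member.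

The difference, the cyclopropyl member's reaction energy less the pentafluorophenyl member's, is itself a reaction energy: that of a formal exchange, the cyclopropyl member's reaction run forwards and the pentafluorophenyl member's run backwards.

On going from the gas phase to the conductor-like model of toluene the reaction energy of the pentafluorophenyl member shifts by +0.5 kcal/mol, the one of the cyclopropyl member by +0.9 kcal/mol; the difference reads -5.9 kcal/mol in the gas phase and -5.5 kcal/mol in the conductor-like model of toluene and so changes by 0.4 kcal/mol.

The count for this class covers 279 pairs built from 200 reactions: a reaction energy shifts by 0.6 kcal/mol in the median, a difference by 0.3 kcal/mol (sizes only); eight in ten differences change by 0.5 kcal/mol at most; ranking is possible in the gas phase for 191 pairs: in the conductor-like model of toluene the ranking comes out the same in 181, opposite in none, too close to call in 10; this pair was itself counted for the class.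

Given a further pair from this class, no correction is applied: the difference in the gas phase is taken over in the conductor-like model of toluene, and eight times out of ten that misses by 0.5 kcal/mol or less; the ranking is kept in 181 of 191 ranked pairs; one reaction energy alone shifts by 0.6 kcal/mol in the median, at least double the 0.3 kcal/mol of a difference; what is measured is the change of medium, not the error of the continuum model.

The rule, applied to this pair, misses by 0.4 kcal/mol, within the 0.5 kcal/mol allowed; and the cyclopropyl member keeps the lower reaction energy from the gas phase to the conductor-like model of toluene.

How often such an estimate holds was counted on some computed cases of the class; for further cases it may hold less often.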